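`[H]/N=[C:1](\[CH:5]=C)[CH:6](C)[CH:9]=O`

Look at four atoms with me: C1, C5, C9 and C6. At the saddle point these reacting atoms form a ring of four, and every bond that changes in this step lies in it. Here is the whole step, with labels: `[H]/N=[C:1](\[CH:5]=C)[CH:6](C)[CH:9]=O>>C[CH:6]=[C:1]=N.C=[CH:5][CH:9]=O`.

What do you read off the reactant `[H]/N=[C:1](\[CH:5]=C)[CH:6](C)[CH:9]=O`? C1 is the imine carbon. It carries the vinyl group through C5, and it is joined to C6. C6 in turn bears a methyl group and the aldehyde carbon C9. So three sides of the ring are already bonds in the reactant, and the fourth side, between C9 and C5, is open.

Now, what has to happen? C9-C5 forms. C6-C9 breaks, and C1-C5 breaks. C6-C1 rises to a double bond. Follow the atoms and you see the result: the vinyl group and the aldehyde carbon leave joined to each other as `C=CC=O`, and what stays is `C[CH:6]=[C:1]=N`, with C6 and C1 in a row of two double bonds that ends at nitrogen. One molecule has become two.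

Where do the geometries come from? The saddle point and the minima on both sides of it were optimised at B3LYP-D3(BJ)/def2-SVP in the gas phase. Each of the other levels is a single point on those geometries. That leaves you with questions. How high is the barrier? And what does the number do when you name another level? Before any energy, fix the convention: what follows is electronic energy at B3LYP-D3(BJ)/def2-SVP in the gas phase wherever nothing else is named, with each barrier counted from the minimum at the reactant end of the path.

Take the shifts one level at a time, beginning with the dispersion term. In the calculation, at B3LYP-D3(BJ)/def2-SVP, in electronic energy, the D3(BJ) dispersion term moves the barrier, counted from the minimum at the reactant end of the path, by 0.3 kcal/mol, which counts as about the same.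

Next, change both the name before the slash and the basis set behind it. For this saddle point, set against B3LYP-D3(BJ)/def2-SVP, M06-2X/def2-TZVP//B3LYP-D3(BJ)/def2-SVP raises the barrier, counted from the minimum at the reactant end of the path, by 2.3 kcal/mol, both in electronic energy in the gas phase.

And the last level of the series? Here, set against B3LYP-D3(BJ)/def2-SVP, ωB97M-V/def2-TZVP//B3LYP-D3(BJ)/def2-SVP raises the barrier, counted from the minimum at the reactant end of the path, by 3.3 kcal/mol, both in electronic energy in the gas phase.

With the shifts in hand, you can take the barriers themselves in the same order of levels: the barrier in electronic energy above the minimum at the reactant end of the path in the gas phase, always with the saddle point and the minima on both sides as optimised at B3LYP-D3(BJ)/def2-SVP, comes to 82.5 kcal/mol at B3LYP-D3(BJ)/def2-SVP, 82.1 kcal/mol at B3LYP/def2-SVP, 84.7 kcal/mol at M06-2X/def2-TZVP and 85.7 kcal/mol at ωB97M-V/def2-TZVP.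

What about the two ends of the path, reactant against the pair of products? At the level of the geometries the computed result is a 25.3 kcal/mol reaction energy in electronic energy between the minima at the two ends of the path at B3LYP-D3(BJ)/def2-SVP in the gas phase. With the dispersion term left out you get a 23.8 kcal/mol reaction energy in electronic energy between the minima at the two ends of the path at B3LYP/def2-SVP//B3LYP-D3(BJ)/def2-SVP in the gas phase. The third level in our order yields a 25.3 kcal/mol reaction energy in electronic energy between the minima at the two ends of the path at M06-2X/def2-TZVP//B3LYP-D3(BJ)/def2-SVP in the gas phase. The fourth one comes out with a 26.8 kcal/mol reaction energy in electronic energy between the minima at the two ends of the path at ωB97M-V/def2-TZVP//B3LYP-D3(BJ)/def2-SVP in the gas phase.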